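Only one group differs between the two molecules we take today: a methoxymethyl group in `COCC[C:3]1([O:4]C(C)C)[N:1]=[N:9]1`, a trifluoromethyl group in `CC(C)[O:4][C:3]1(CC(F)(F)F)[N:1]=[N:9]1`. Everything else is shared. Each molecule has a three-membered ring of one carbon and two nitrogens. Find the ring carbon, C3. It carries the oxygen O4, which bears an isopropyl group, and a methylene, and the varied group stands on that methylene.

What happens to these molecules? The step, drawn for the methoxymethyl member, is `COCC[C:3]1([O:4]C(C)C)[N:1]=[N:9]1>>COCC[C:3][O:4]C(C)C.[N:1]#[N:9]`. You can read it straight off: C3-N1 and C3-N9 both break, N1 and N9 leave as a nitrogen molecule, and C3 keeps O4 and the methylene.

Now place the change. Does the varied group sit on an atom that loses a bond? It does not, and it sits next to none either: the methylene stands between it and C3. That leaves you with two open questions. What does a group out there do to the barrier? And what does it do to each of the two breaking bonds?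

Start with the energy. Note the convention: what follows is electronic energy at ωB97M-V/def2-TZVP on geometries from B3LYP-D3(BJ)/def2-SVP in the gas phase, with each barrier counted from the reactant at its lowest located minimum, wherever nothing else is named. For this step, from the methoxymethyl member to the trifluoromethyl member the barrier in electronic energy above the reactant at its lowest located minimum at ωB97M-V/def2-TZVP//B3LYP-D3(BJ)/def2-SVP in the gas phase goes down by 1.3 kcal/mol, from 31.6 kcal/mol to 30.3 kcal/mol.

Next, look inside each transition state. By bond order is meant the Wiberg bond order in the IAO basis, at B3LYP-D3(BJ)/def2-SVP. How far has C3-N1 come? The share of its change in bond order that C3-N1 has made at the transition state of the trifluoromethyl member, 46%, is larger than that at the transition state of the methoxymethyl member, 27%. And the other bond from C3 into the ring, C3-N9? The share of its change in bond order that C3-N9 has made at the transition state of the trifluoromethyl member, 28%, is smaller than that at the transition state of the methoxymethyl member, 43%. Now compare the two bonds inside one member: at the transition state of the trifluoromethyl member, C3-N9 is less advanced than C3-N1.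

What about the pair of bonds as a whole? The two members are about the same in the mean share of their change in bond order that the two breaking bonds have made and the synchronicity, all at the transition state, and the transition state is early in both members.

Where does the step end? The reaction energy in electronic energy between the separate, relaxed molecules of the two sides at ωB97M-V/def2-TZVP//B3LYP-D3(BJ)/def2-SVP in the gas phase for the methoxymethyl member, -0.9 kcal/mol, is lower than that for the trifluoromethyl member, 0.3 kcal/mol.

You can set a second pair of barriers beside the first: the barrier in electronic energy above the reactant at its lowest located minimum at B3LYP-D3(BJ)/def2-SVP in the gas phase for the methoxymethyl member, 30.2 kcal/mol, is higher than that for the trifluoromethyl member, 28.0 kcal/mol.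

Which of these shares goes along with the barrier?

In this pair the lower barrier in electronic energy above the reactant at its lowest located minimum at ωB97M-V/def2-TZVP//B3LYP-D3(BJ)/def2-SVP in the gas phase goes with the smaller share of its change in bond order that C3-N9 has made at the transition state.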